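Here is the drawing: `FC(F)(F)c1cc([C@H]2O[C@H:9]2[C@@H:5]2[O:1][CH2:6][CH2:2][NH:8][C@@H:4]2[c:3]2ccccc2)cc(C(F)(F)F)c1`. I start at the far end. A benzene ring carries trifluoromethyl groups on both meta positions. From it I step onto an epoxide, and its ring carbon C9 bonds onward to C5. C5 belongs to a saturated ring, and I walk around it atom by atom. C5 bonds to O1, O1 to C6, C6 to C2, C2 to N8, N8 to C4, and C4 back to C5. O1 and N8 face each other across the ring. C4 holds a phenyl ring through C3, and N8 holds H8. The moving part is C5-C4-N8-C2-C6-O1. The step is a morpholine ring moving out of its chair. Now I follow that ring along its path. Behind both energies and geometries stands a neural network potential, OrbMol v2. I begin by placing the groups. In the chair, C9 on C5 is equatorial, C3 on C4 is axial and H8 on N8 is axial.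

The forecaster began with the bare ring, judging that its oxygen and nitrogen left less torsional strain than cyclohexane had, because its carbon–oxygen and carbon–nitrogen bonds were shorter and some of its positions carried fewer hydrogens, though it was a mistake to credit bond length, as shorter bonds bring eclipsing groups closer. The phenyl carbon C3 on C4 was taken as the main strained group in the chair, but the forecaster saw that on its own face it met only the hydrogen on C2 and the lone pairs of O1, which made the strain real yet smaller than in a carbocycle. Twisting, the forecaster reasoned, would splay C3 outward, ease that contact and lower the end point somewhat. The epoxide carbon C9 was seen sitting gauche to C3, and the forecaster judged that a changing C4-C5 torsion would press these neighbours together and keep the barrier from falling far. H8 on N8 was thought to cost little, as nitrogen could adjust by small pyramidal changes. The forecaster also allowed that a weak attraction between the phenyl face and H8 or the epoxide oxygen might be partly lost, offsetting some of the relief. In the end the forecaster committed to a barrier a little below the bare ring's and an end point well above the chair.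

Now I turn to the calculation. The zero is the first minimum, in gas-phase electronic energy. From the chair the path makes a climb of 9.4 kcal/mol to the saddle point. The path was followed from one initial conformer. For the barrier the forecast was 9.5 kcal/mol, 0.1 kcal/mol too high. The end lies 5.9 kcal/mol above the start. The forecast of 5.0 kcal/mol for end minus start came out 0.9 kcal/mol too low. The twist-boat sits behind a return barrier of 3.5 kcal/mol. The two minima are a chair and a twist-boat. The ring's puckering amplitude goes from 0.55 Å in the chair to 0.56 Å at the top and to 0.74 Å in the twist-boat. The angle sum at N8 is about 330° in the chair, 331° at the top and about 335° in the twist-boat. I look back at the phenyl ring on C4. A chair with an axial group need not be the lower of the ring's two chairs. I note where these energies come from. The potential approximates ωB97M-V in def2-TZVPD. A last note goes on my page. This is the first leg of a ring inversion; the way on to the other chair was not computed.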